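`[cH:4]1[cH:8][n:2][n:5][cH:7][n:11]1.COC(=O)[C:6](OC(C)=O)=[CH2:9]>>COC(=O)[C@:6]1(OC(C)=O)[C@@H:8]2[CH:4]=[N:11][C@@H:7]([N:5]=[N:2]2)[CH2:9]1`

`[cH:4]1[cH:8][n:2][n:5][cH:7][n:11]1.COC[C:6](C(=O)OC)=[CH2:9]>>COC[C@@:6]1(C(=O)OC)[C@@H:8]2[CH:4]=[N:11][C@@H:7]([N:5]=[N:2]2)[CH2:9]1`

One class holds both reactions shown: taken from left to right as drawn, either one is a Diels-Alder reaction of an azine with an alkene or allene.

One group separates the two: the acetoxy member carries an acetoxy group on C6 of the alkene, and the methoxymethyl member carries a methoxymethyl group there. Each left-hand side holds two molecules. One is the same azine in both reactions, a six-membered ring of C4, C8, N2, N5, C7 and N11. The other is an alkene whose end methylene carbon, C9, is double-bonded to C6, and C6 also bears a methyl ester group. Each right-hand side holds one bicyclic molecule.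

The new bonds are C8-C6 and C7-C9, so the two alkene carbons form a bridge across the old ring. C8 and C7 are now bridgeheads, joined by three links of two atoms each: C4 and N11, N2 and N5, C6 and C9. In the old ring, N2-N5 and C4-N11 each rise to a double bond, while C8-N2, N5-C7, C4-C8 and C7-N11 drop to single bonds. C6-C9 drops to a single bond, which removes the alkene double bond.

The changed group sits directly on C6, an atom that takes one of the new bonds. On the left-hand side, C6 is a carbon of the double bond. On the right-hand side, it is a ring carbon bonded to C8 and C9. The acetoxy group is attached to C6 through its oxygen, the methoxymethyl group through its methylene carbon.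

The structures of reactants and products were optimised once, at B3LYP-D3(BJ)/def2-SVP, and both levels use them; what is compared throughout is the electronic reaction energy in the gas phase; either member's reaction energy is a difference between the separate, relaxed molecules of the two sides: right-hand side less left-hand side; reaction energies are ranked with their signs, the more negative being the lower, and not ranked at 1.0 kcal/mol or less apart.

At B3LYP/def2-SVP, -5.6 kcal/mol is computed as the reaction energy of the acetoxy member, -4.1 kcal/mol as that of the methoxymethyl member; the two differ by 1.5 kcal/mol, with the acetoxy member the lower.

At B3LYP-D3(BJ)/def2-SVP the acetoxy member shows a reaction energy of -15.9 kcal/mol, the methoxymethyl member one of -14.8 kcal/mol; the difference comes to 1.1 kcal/mol, and the lower value belongs to the acetoxy member.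

The methoxymethyl member's reaction energy less the acetoxy member's equals the energy of an exchange on paper, in which the methoxymethyl member's reaction runs forwards and the acetoxy member's backwards.

Putting B3LYP-D3(BJ)/def2-SVP in place of B3LYP/def2-SVP shifts the acetoxy member's reaction energy by -10.3 kcal/mol and the methoxymethyl member's by -10.7 kcal/mol; that takes the difference from +1.5 kcal/mol to +1.1 kcal/mol: a change of 0.4 kcal/mol.

The count for this class covers 319 pairs built from 277 reactions: a reaction energy shifts by 10.3 kcal/mol in the median, a difference by 1.0 kcal/mol (sizes only); eight in ten differences change by 2.0 kcal/mol at most; 261 pairs can be ranked at B3LYP/def2-SVP, and at B3LYP-D3(BJ)/def2-SVP the ranking is unchanged in 209, reversed in 1 and lost, as too close, in 51; the pairs counted for the class include this pair.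

If a pair is a new one of this class, take the difference at B3LYP-D3(BJ)/def2-SVP to be its value at B3LYP/def2-SVP: within 2.0 kcal/mol of that value eight times out of ten; the lower member stays the lower in 209 of 261 pairs that can be ranked; one reaction energy alone shifts by 10.3 kcal/mol in the median, at least double the 1.0 kcal/mol of a difference; what is measured is the change of level, not the error of either level.

For this pair the rule is off by 0.4 kcal/mol, a miss within the 2.0 kcal/mol that covers eight pairs in ten; and the acetoxy member keeps the lower reaction energy from B3LYP/def2-SVP to B3LYP-D3(BJ)/def2-SVP.

How often such an estimate holds was counted on some computed cases of the class; for further cases it may hold less often.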